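`FC(F)(F)[C:5]#[N+:8][S-:2].c1csc([CH:4]=[O:3])c1`

The trifluoromethyl group sits on C5 in `FC(F)(F)[C:5]#[N+:8][S-:2]`, where C5 is joined to N8 by a triple bond and N8 is joined to S2. N8 carries the positive formal charge and S2 the negative one, so C5 and S2 are the two ends of a three-atom chain. In `c1csc([CH:4]=[O:3])c1` the thiophene ring sits on C4, along with one hydrogen, and C4 is joined to O3 by a double bond. On the right of the arrow stands `FC(F)(F)[C:5]1=[N:8][S:2][C@@H:4](c2cccs2)[O:3]1`.

As drawn, from left to right, this step is a 1,3-dipolar cycloaddition of a nitrile sulfide to a carbonyl group.

Read the labels with suspicion and they fix the pairing: O3 goes to C5, and C4 goes to S2. C5-O3 forms and S2-C4 forms. The new ring on the right has five members. O3-C4 drops to a single bond. C5-N8 is drawn triple on the left and double on the right. The trifluoromethyl group stays on C5 and the thiophene ring stays on C4. Both formal charges are gone from the right-hand structure, and C4 there carries four different groups.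

The drawing stops there: energies and distances belong to the calculation, and each claim about these bonds needs a number behind it. Two conventions come first. The level is B3LYP-D3(BJ)/def2-SVP in the gas phase and the energies are given in electronic energy, unless something else is named; a barrier is counted from the complex of the two partners. The bond orders are of Wiberg's kind, in the IAO basis.

Where on the path does the transition state lie? The transition state lies at 35% of the stretch of the path in which the bonds change. How high does it stand? The calculation gives a barrier of 8.6 kcal/mol in electronic energy above the complex of the two partners at B3LYP-D3(BJ)/def2-SVP in the gas phase. Beside it stands a barrier of 10.4 kcal/mol in electronic energy above the complex of the two partners at ωB97M-V/def2-TZVP//B3LYP-D3(BJ)/def2-SVP in the gas phase.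

Which distances and bond orders do C5-O3 and S2-C4 show at that point? At 35% of the stretch of the path in which the bonds change the electronic energy at B3LYP-D3(BJ)/def2-SVP in the gas phase is 8.6 kcal/mol above the complex of the two partners, with C5-O3 at 1.89 Å (bond order 0.35), S2-C4 at 2.82 Å (0.24). How far have the two forming bonds come there? The two forming bonds have made 29% of their change in bond order at the transition state, on average: by that measure (under 40% early, over 60% late) it is early; where it lies on the way, in per cent of the stretch, is another measure.

And what do C5-O3 and S2-C4 carry once the path has moved on? At 75% of the stretch of the path in which the bonds change the electronic energy at B3LYP-D3(BJ)/def2-SVP in the gas phase is 9.1 kcal/mol below the complex of the two partners, with C5-O3 at 1.40 Å (bond order 0.94), S2-C4 at 2.43 Å (0.62). At 75% of that stretch the path is not yet at its end: the energy there lies 15.7 kcal/mol above the minimum at the product end of the path. The step has a reaction energy in electronic energy between the minima at the two ends of the path at B3LYP-D3(BJ)/def2-SVP in the gas phase that comes to -24.8 kcal/mol. For steps of this kind the more reliable ωB97M-V/def2-TZVP puts the reaction energy about 13 kcal/mol lower than B3LYP-D3(BJ)/def2-SVP does, which would make it about -38 kcal/mol for this step.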